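`C[C:1](C)=[C:2](N)[C:5](=O)[CH3:7]`

Read the reactant as drawn, `C[C:5](=[O:4])[C:2](N)=[C:1](C)C`. The alkene carbon C1 carries two methyl groups. Its partner C2 carries the amino group and is bonded to the carbonyl carbon C5. C5 holds the oxygen O4 and one methyl group, whose carbon is called C7 in the second numbering, `C[C:1](C)=[C:2](N)[C:5](=O)[CH3:7]`.

Two things can happen at C1. In channel 1 the bond C1-O4 forms and gives the four-membered ring of `C[C:5]1=[C:2](N)[C:1](C)(C)[O:4]1`. In the drawings C2-C1 drops to a single bond, C2-C5 rises to a double bond and C5-O4 drops to a single bond. In channel 2 the methyl carbon changes its place: C7-C5 breaks and C7-C1 forms, which gives `C[C:1](C)([C:2](N)=[C:5]=O)[CH3:7]`. Here too C2-C1 drops to a single bond and C2-C5 rises to a double bond. In both channels the reacting atoms form a ring of four atoms at the transition state.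

The forecaster reasoned that the ring closure would destroy the conjugation between amino group, alkene and ketone and would build a tight small ring. It reasoned that the conjugated system would have to twist so that an oxygen lone pair could reach C1. The methyl shift was expected to be far worse. The forecaster argued that a carbon migrating over three atoms would need a forbidden geometry, and that its transition state would be a stretched arrangement close to homolysis. The forecaster thought that the two methyl groups on C1 would get in the way of the incoming one. The forecaster judged that the ring closure would have the lower barrier by a wide margin.

Before any energy, the conventions: the level is B3LYP-D3/TZVP in the gas phase and the energies are given in electronic energy, unless something else is named; a barrier is counted from the reactant as the data set optimised it on its own. The energies are the RGD1 data set's own, at B3LYP-D3/TZVP; the set assigned each saddle point to its reaction with a trained classifier and reports no path followed from any of them at a DFT level; bond orders and charges are ours, at B3LYP-D3(BJ)/def2-SVP on the data set's geometries. On the two barriers, the blind forecast that channel 1 would have the lower barrier holds: the barrier in electronic energy at B3LYP-D3/TZVP in the gas phase (above the reactant as the data set optimised it on its own) on channel 1, 49.1 kcal/mol, is lower than that on channel 2, 80.1 kcal/mol. As for the size of the gap, the blind forecast of 25.0 kcal/mol for the gap by which channel 1 would lie below the other, both barriers taken in electronic energy at B3LYP-D3/TZVP in the gas phase (above the reactant as the data set optimised it on its own), came out 6.0 kcal/mol too small.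

Now the saddle points themselves. A word on the measure: by bond order is meant the Wiberg bond order in the IAO basis, at B3LYP-D3(BJ)/def2-SVP on the data set's geometries. For the ring closure, C1-O4 has made 46% of its change in bond order at the transition state of channel 1. For the methyl shift, C7-C1 has made 40% of its change in bond order at the transition state of channel 2, and C7-C5 has made 56% of its change in bond order. In the calculation on average the two forming and breaking bonds stand at 48% of their change in bond order, and the same saddle point shows a synchronicity of 0.83 at the transition state of channel 2. On position, the transition state is central in both channels.

The product sides come next: the reaction energy in electronic energy at B3LYP-D3/TZVP in the gas phase (between the molecules of the two sides, each as the data set optimised it on its own) on channel 2, 14.0 kcal/mol, is lower than that on channel 1, 26.7 kcal/mol.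

What remains is the outcome. Between the two told here, the barrier in electronic energy at B3LYP-D3/TZVP in the gas phase (above the reactant as the data set optimised it on its own) of channel 2 lies 31.0 kcal/mol above that of channel 1. No winner is named among these channels: the data set holds further channels from this reactant that are not told here.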